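What the forecaster could see was the pair of drawn structures, the list of bonds that change, and the method to be applied; what it could not see was any energy, any length, any bond order of the saddle point. The reactant `[H]/N=C(/CC)CC(C)C(C)=O` is an open chain in which an imine and a ketone are separated by a methylene group and a carbon bearing a methyl group. The product `CCC1(NC(C)=O)CC1C` is an amide whose nitrogen is attached to a ring of three carbons. With labels on the reacting atoms the step is `[H]/[N:5]=[C:4](/CC)C[CH:3](C)[C:2](C)=O>>CC[C:4]1([NH:5][C:2](C)=O)C[CH:3]1C`. Read off the drawings, C2-N5 forms, C3-C2 breaks, C3-C4 forms, and C4-N5 drops to a single bond. The acetyl group thus leaves C3 and arrives on N5, and the carbon that gives it up becomes joined to the carbon that carries the nitrogen. The four labelled atoms C2, C3, C4 and N5 make up the ring of reacting atoms.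

From this alone the forecaster reasoned toward three things. On the barrier, it reasoned that nothing in the molecule is polarised strongly enough to make such a shift easy. The closing of a three-membered ring while a carbon-carbon single bond is being cut was expected to be costly in itself. The forecaster thought that the carbon-nitrogen bond growing alongside would pay back part of that cost, and it expected a barrier above the usual values for pericyclic steps. On the position of the saddle point, the forecaster argued that the gain from making an amide and the price of the small ring should roughly cancel. A step balanced in this way was expected to have its transition state near the middle of the path. On the lengths, the forecaster pictured the breaking bond from C3 to C2 as clearly stretched, and it expected the forming bond from C3 to C4 to be somewhat longer still.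

The geometry comes before the energy. The reactant minimum has C3-C2 measuring 1.54 Å at the reactant end of the path. The optimised saddle point, identified by a single imaginary frequency of 789i cm-1, has C3-C2 measuring 2.08 Å at the transition state. On this bond, the forecast of 2.15 Å for C3-C2 is 0.07 Å longer than the calculated value and counts as a hit. The ring-closing contact is the next to ask about: the same structure shows C3-C4 measuring 2.03 Å, against C3-C4 measuring 1.52 Å at the product end of the path. The blind forecast of 2.20 Å for C3-C4 at the transition state is 0.17 Å longer than the calculated value. The third bond of the set appears with C2-N5 measuring 1.71 Å, and the finished amide has C2-N5 measuring 1.37 Å at the product end of the path.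

How the motion across the saddle point is shared among these three bonds can be read from the imaginary mode. In it, C2-N5 makes up 50% of the stretching of the three forming and breaking bonds in the imaginary mode, C3-C2 makes up 40% of the stretching of the three forming and breaking bonds in the imaginary mode, and C3-C4 makes up 10% of the stretching of the three forming and breaking bonds in the imaginary mode.

Lengths say where the atoms are; bond orders say how much bonding has been exchanged. Here by bond order is meant the Wiberg bond order in the IAO basis, by charge the IAO charge, at B3LYP-D3(BJ)/def2-SVP. The analysis assigns a C3-C2 bond order of 0.46 at the transition state, a C2-N5 bond order of 0.59 and a C3-C4 bond order of 0.26. The former imine bond is found with a C4-N5 bond order of 1.25. Expressed as progress, C3-C2 stands at 52% of its change in bond order, C2-N5 stands at 50% of its change in bond order, and C3-C4 stands at 27% of its change in bond order. Between the two new bonds, C2-N5 is further along than C3-C4 at the transition state. For the set as a whole, on average the three forming and breaking bonds stand at 43% of their change in bond order at the transition state, and the path runs in one stage. As to where the saddle point lies, the blind forecast that the transition state would be central holds: this is a central transition state.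

The charges on the two carbons that become joined can be followed from the reactant. C3 carries a charge of -0.13 e on C3 at the reactant end of the path and a charge of -0.21 e on C3 at the transition state. C4 carries a charge of 0.18 e on C4 at the reactant end of the path and a charge of 0.28 e on C4 at the transition state.

There remain the energies, and a convention is needed for them: energies are given in electronic energy at ωB97M-V/def2-TZVP//B3LYP-D3(BJ)/def2-SVP in the gas phase, unless something else is named, and a barrier is counted from the minimum at the reactant end of the path. Between the open chain and the ring-bearing amide the calculation finds a reaction energy of -0.7 kcal/mol in electronic energy between the minima at the two ends of the path at ωB97M-V/def2-TZVP//B3LYP-D3(BJ)/def2-SVP in the gas phase. The climb to the four-membered saddle point comes out as a barrier of 77.2 kcal/mol in electronic energy above the minimum at the reactant end of the path at ωB97M-V/def2-TZVP//B3LYP-D3(BJ)/def2-SVP in the gas phase. Against this number, the blind forecast of 46.0 kcal/mol for the barrier in electronic energy above the minimum at the reactant end of the path at ωB97M-V/def2-TZVP//B3LYP-D3(BJ)/def2-SVP in the gas phase lies 31.2 kcal/mol under the calculated value.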